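For the step `C/[CH:8]=[CH:6]/[CH:7]=[CH2:5].Fc1cc(F)cc([CH:4]=[O:9])c1>>C[C@@H:8]1[CH:6]=[CH:7][CH2:5][O:9][C@H:4]1c1cc(F)cc(F)c1`, how high is the barrier, how long are the two forming bonds at the transition state, and where on the path does that transition state stand?

The forecaster judged that the aldehyde would be a weak dienophile. The step drawn here, read from left to right, is a hetero-Diels-Alder reaction of a diene with a heterodienophile. In the calculation, partner A is `[CH2:5]=[CH:7]/[CH:6]=[CH:8]/C`, which bears C5, C6, C7 and C8, and partner B is `[O:9]=[CH:4]c1cc(F)cc(F)c1`, which bears C4 and O9.

Two bonds form, C8-C4 and C5-O9. C8 carries the methyl group, C4 carries the aryl ring with its two fluorine atoms, and C5 is the methylene end of the diene. The ring of the product runs through C8, C6, C7, C5, O9 and C4. In the drawing, C6-C7 rises to a double bond, while C8-C6, C7-C5 and C4-O9 each drop to a single bond.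

The forecaster reasoned that the two fluorine atoms would make the aldehyde a somewhat better partner. With no acid on the carbonyl oxygen, the forecaster expected the weakness to remain. It also reasoned that joining two molecules would cost entropy and weigh on the free energy count. The forecaster assumed that C4 would be the electrophilic site. It reasoned that C8-C4 would therefore be the more advanced bond. The methyl group on C8 and the aryl ring on C4 should keep that bond from being very short. C5-O9 should be the longer bond, since the forecaster thought oxygen the less electrophilic end. The forecaster pictured both new bonds as partly formed. It concluded that the transition state should lie centrally along the path.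

Now the calculation, starting from the geometry. The located transition state is exo, and its reacting atoms form a ring of six atoms. The carbon-carbon contact in the optimised structure comes to a C8-C4 distance of 2.18 Å at the transition state. The forecast of 2.12 Å for C8-C4 is 0.06 Å shorter than the calculated value and counts as a hit. For the carbon-oxygen contact the same structure has a C5-O9 distance of 1.90 Å. The forecast of 2.25 Å for C5-O9 is 0.35 Å longer than the calculated value. The guess that C5-O9 would be the longer of the two forming bonds does not hold. The finished ring has a C8-C4 distance of 1.55 Å at the product end of the path and a C5-O9 distance of 1.41 Å.

The next question is how far each bond has come. Here by bond order is meant the Wiberg bond order in the IAO basis, by charge the IAO charge, at B3LYP-D3(BJ)/def2-SVP. At the saddle point, the bond order of C8-C4 at the transition state, 0.40, and that of C5-O9, 0.45, are about the same. Along the diene chain stand a C8-C6 bond order of 1.40 at the transition state, a C6-C7 bond order of 1.45 and a C7-C5 bond order of 1.39. The carbonyl group shows a C4-O9 bond order of 1.39. The aldehyde carbon carries a charge of 0.26 e on C4 at the reactant end of the path and a charge of 0.13 e on C4 at the transition state. The methylene end of the diene carries a charge of -0.29 e on C5 at the reactant end of the path and a charge of -0.11 e on C5 at the transition state. In terms of progress, C8-C4 has covered 42% of the way to its product bond order, and C5-O9 has covered 46% of the way to its product bond order. On average the two forming bonds stand at 44% of their change in bond order. C5-O9 and C8-C4 are about equally far along at the transition state. The blind forecast that the transition state would be central holds: the transition state is central.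

That leaves the energy. Throughout, unless something else is named, an energy here is a free energy (low modes after Grimme, 1 M) at ωB97M-V/def2-TZVP on geometries from B3LYP-D3(BJ)/def2-SVP in the gas phase and a barrier is counted from the separated molecules. Along the path, the path runs in one stage. For the cost of reshaping the molecules, the electronic distortion energy of partner B at B3LYP-D3(BJ)/def2-SVP in the gas phase, 12.5 kcal/mol, is smaller than that of partner A, 28.5 kcal/mol. The 28.5 kcal/mol of electronic energy to distort partner A, the 12.5 kcal/mol of electronic energy to distort partner B and the electronic interaction energy of -20.0 kcal/mol between them add up to the barrier of 21.0 kcal/mol in electronic energy above the separated molecules at B3LYP-D3(BJ)/def2-SVP in the gas phase. Across the whole step the calculation has a -6.7 kcal/mol reaction energy at ωB97M-V/def2-TZVP//B3LYP-D3(BJ)/def2-SVP in the gas phase, in free energy (low modes after Grimme, 1 M), between the separate, relaxed molecules of the two sides. The climb to the saddle point comes out as a 40.9 kcal/mol barrier at ωB97M-V/def2-TZVP//B3LYP-D3(BJ)/def2-SVP in the gas phase, in free energy (low modes after Grimme, 1 M), above the separated molecules. The blind forecast of 31.0 kcal/mol for the barrier in free energy (low modes after Grimme, 1 M) above the separated molecules at ωB97M-V/def2-TZVP//B3LYP-D3(BJ)/def2-SVP in the gas phase lies 9.9 kcal/mol under the calculated value.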